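A: What happens to the ring in `c1ccc([C:7]2=[N:6][C@@H:1](c3ccncc3)[CH2:5]2)cc1>>c1ccc([C:7](/[N:6]=[CH:1]/c2ccncc2)=[CH2:5])cc1`, and how high is the barrier to it?

B: Start with the bonds. C5-C1 breaks, and it is the one bond that is lost outright. No bond forms between atoms that were apart: C5-C7 rises to a double bond, N6-C1 rises to a double bond, and C7-N6 drops to a single bond.

Now read the reactant. It is a four-membered ring of three carbons and one nitrogen, with one double bond in the ring. C7 carries the phenyl ring and is doubly bonded to N6. N6 is singly bonded to C1, a stereocentre that carries one hydrogen and the six-membered nitrogen ring, attached through the carbon opposite that ring's nitrogen. C5 is the methylene carbon, and it closes the ring between C1 and C7.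

Then read the product. The same four atoms now form an open chain in the order C5, C7, N6, C1, with a double bond at each end and a single bond in the middle. C7 keeps its three neighbours: C5, N6 and the phenyl ring. C5 keeps its two hydrogens and is now a terminal methylene end. C1 is left with N6, its hydrogen and the six-membered nitrogen ring, so it is no longer a stereocentre. The double bond at C1 is drawn with C7 and the six-membered nitrogen ring on opposite sides.

No atom enters or leaves, so reactant and product are isomers. Count the electron pairs among the four atoms: the ring has four single bonds plus one extra pair in its double bond, and the chain has three single bonds plus two extra pairs, which makes five pairs in each drawing. The phenyl ring and the six-membered nitrogen ring keep all their bonds as drawn.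

No structure was relaxed in a solvent: each number there rests on single points at the gas-phase geometries and is set against the gas phase; energies are electronic, at B3LYP-D3(BJ)/def2-SVP, the barrier counted from the minimum at the reactant end of the path; 0.5 kcal/mol or less counts as about the same.

In the calculation the ring opening has a barrier of 28.2 kcal/mol in the gas phase.

In the conductor-like model acetonitrile raises the barrier by 0.7 kcal/mol and toluene raises it by 0.4 kcal/mol: the second counts as about the same as in the gas phase.

In SMD acetonitrile raises the barrier by 1.5 kcal/mol and toluene raises it by 1.0 kcal/mol.

The two continuum models part most for acetonitrile: SMD gives a barrier 0.8 kcal/mol higher than the conductor-like model.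

By charge is meant the IAO charge.

The labelled atoms are C1, the ring carbon bearing the six-membered nitrogen ring, C5, the methylene carbon, N6, the ring nitrogen, and C7, the ring carbon bearing the phenyl ring; at them C5-C1 breaks, C5-C7 and N6-C1 each rise to a double bond, and C7-N6 drops to a single bond.

The labelled atoms bear about as much charge, whatever its sign, at the transition state as at the reactant end of the path.

Of every 100 steps computed alike whose labelled atoms bear about as much charge, signs aside, at the transition state, acetonitrile in the conductor-like model lowers the barrier in 46, leaves it about the same in 36 and raises it in 18: this step is one of the 18 with the higher barrier; in SMD acetonitrile raises this step's barrier.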